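Let's start at one spot: the methylene carbon next to the triple bond of the alkyne partner, the one position that changes in this series. You will meet nine groups there: 4-nitrophenyl, 2-methoxyphenyl, 4-methoxyphenyl, 4-acetylphenyl, trimethylsiloxy, 3-nitrophenyl, tert-butoxy, 4-(trifluoromethyl)phenyl and 3-methoxyphenyl. The other partner stays the same throughout, `CC=[N+]=[N-]`. Here is the 4-nitrophenyl reaction as drawn, with the reacting atoms numbered: `C[CH:6]=[N+:7]=[N-:9].O=[N+]([O-])c1ccc(C[C:3]#[CH:1])cc1>>C[C@H:6]1[N:7]=[N:9][CH:1]=[C:3]1Cc1ccc([N+](=O)[O-])cc1`.

What can you read off this drawing? Two bonds form, C6-C3 and N9-C1, and they close a ring of five atoms: C6, N7, N9, C1 and C3. In the product, C6-N7 drops to a single bond, and C3-C1, drawn triple in the alkyne, is drawn double. All nine members share this change, under the same labels.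

Now, what differs? Look at where the group sits. It hangs on the methylene carbon bonded to C3, and C1 carries a hydrogen. Neither reacting carbon bears the varied group directly.

You can sort the members by the atom that joins the group to that methylene carbon. In trimethylsiloxy, `C#CCO[Si](C)(C)C`, and tert-butoxy, `C#CCOC(C)(C)C`, it is an oxygen. In the other seven it is a carbon of a benzene ring. Those seven divide again by the place of the ring's substituent. It stands three ring bonds from the point of attachment in 4-nitrophenyl, 4-methoxyphenyl, 4-acetylphenyl and 4-(trifluoromethyl)phenyl. It stands two ring bonds away in 3-nitrophenyl and 3-methoxyphenyl, and one ring bond away in 2-methoxyphenyl, `C#CCc1ccccc1OC`.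

How high is the climb for each member, and does this sorting show up in it? Take every energy on one footing: unless the sentence names something else, read every energy as electronic energy at ωB97M-V/def2-TZVP on geometries from B3LYP-D3(BJ)/def2-SVP in the gas phase and every barrier as measured from the complex of the two partners.

Set 4-nitrophenyl beside 2-methoxyphenyl, two members from the benzene-ring set: the barrier in electronic energy above the complex of the two partners at ωB97M-V/def2-TZVP//B3LYP-D3(BJ)/def2-SVP in the gas phase for the 4-nitrophenyl member, 18.4 kcal/mol, and that for the 2-methoxyphenyl member, 19.2 kcal/mol, are about the same. Two further members of that set make the next pair: the barrier in electronic energy above the complex of the two partners at ωB97M-V/def2-TZVP//B3LYP-D3(BJ)/def2-SVP in the gas phase for the 4-methoxyphenyl member, 18.9 kcal/mol, and that for the 4-acetylphenyl member, 19.3 kcal/mol, are about the same.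

What happens when an oxygen-linked member meets a benzene-ring member? The barrier in electronic energy above the complex of the two partners at ωB97M-V/def2-TZVP//B3LYP-D3(BJ)/def2-SVP in the gas phase for the trimethylsiloxy member, 17.9 kcal/mol, is lower than that for the 3-nitrophenyl member, 19.0 kcal/mol. The other oxygen-linked member gets the same kind of partner: the barrier in electronic energy above the complex of the two partners at ωB97M-V/def2-TZVP//B3LYP-D3(BJ)/def2-SVP in the gas phase for the 4-(trifluoromethyl)phenyl member, 19.2 kcal/mol, is higher than that for the tert-butoxy member, 18.0 kcal/mol.

That leaves one member, and it comes with a barrier for the 3-methoxyphenyl member of 19.7 kcal/mol in electronic energy above the complex of the two partners at ωB97M-V/def2-TZVP//B3LYP-D3(BJ)/def2-SVP in the gas phase. Across all nine, the calculation finds a range of 1.8 kcal/mol between the lowest and the highest value of the barrier in electronic energy above the complex of the two partners at ωB97M-V/def2-TZVP//B3LYP-D3(BJ)/def2-SVP in the gas phase in the series.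

Does the reaction energy change from member to member along with the barrier? Begin with the oxygen-linked pair, where you have a reaction energy of -55.3 kcal/mol in electronic energy between the minima at the two ends of the path at ωB97M-V/def2-TZVP//B3LYP-D3(BJ)/def2-SVP in the gas phase for the trimethylsiloxy member. Its companion in that set comes with a reaction energy of -55.7 kcal/mol in electronic energy between the minima at the two ends of the path at ωB97M-V/def2-TZVP//B3LYP-D3(BJ)/def2-SVP in the gas phase for the tert-butoxy member.

On the benzene-ring side, take a reaction energy of -54.4 kcal/mol in electronic energy between the minima at the two ends of the path at ωB97M-V/def2-TZVP//B3LYP-D3(BJ)/def2-SVP in the gas phase for the 4-nitrophenyl member. Beside it goes a reaction energy of -53.6 kcal/mol in electronic energy between the minima at the two ends of the path at ωB97M-V/def2-TZVP//B3LYP-D3(BJ)/def2-SVP in the gas phase for the 3-methoxyphenyl member.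

Next, what do the two new bonds look like at the saddle point? For an oxygen-linked member, the optimised structure has lengths of 2.25 Å for C6-C3 and 2.35 Å for N9-C1 at the transition state of the trimethylsiloxy member. Its companion in that set has lengths of 2.28 Å for C6-C3 and 2.32 Å for N9-C1 at the transition state of the tert-butoxy member. On the benzene-ring side, you find lengths of 2.27 Å for C6-C3 and 2.31 Å for N9-C1 at the transition state of the 4-nitrophenyl member.

Distances are one measure, and bond orders are another: the bond orders are of Wiberg's kind, in the IAO basis, at B3LYP-D3(BJ)/def2-SVP. How far have the new bonds come? Return to the oxygen-linked member: C6-C3 stands at 29% of its change in bond order at the transition state of the trimethylsiloxy member, and N9-C1 stands at 22% of its change in bond order. Now turn to a benzene-ring member: C6-C3 stands at 29% of its change in bond order at the transition state of the 4-nitrophenyl member, and N9-C1 stands at 24% of its change in bond order.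

Where on the path does that place the saddle point? The transition state is early in all nine members.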